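Start with what sits on the reacting atoms in `N#Cc1cccc([N:6]=[N+:5]=[N-:2])c1.C1C[CH:1]=[CH:9]O1>>N#Cc1cccc([N:6]2[N:5]=[N:2][C@@H:1]3CCO[C@H:9]23)c1`. In the first molecule, N6 carries a benzene ring with a cyano group meta to it, N5 is the central nitrogen and N2 the terminal one. In the second, a double bond joins C1 and C9: C9 is bonded to the ring oxygen, and C1 to a ring methylene group.

The step drawn here, read from left to right, is a 1,3-dipolar cycloaddition of an azide to an alkene.

Which bonds change? N6-C9 forms and N2-C1 forms. C9-C1 drops to a single bond, and N6-N5 drops to a single bond. The drawn product has a new five-membered ring of N6, N5, N2, C1 and C9, and it shares C1 and C9 with the oxygen ring.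

The saddle point and the minima on both sides were optimised at B3LYP-D3(BJ)/def2-SVP, and at that saddle point the reacting atoms form a ring of five atoms. Every other level you meet here is a single point on those geometries. So what are the open questions? How high is the barrier at each level, and what does the reaction energy come to?

Begin at home: the level is B3LYP-D3(BJ)/def2-SVP in the gas phase, the energies are given in electronic energy and a barrier is counted from the separated molecules, unless something else is named. The calculation gives a barrier of 8.1 kcal/mol above the separated molecules, in electronic energy at B3LYP-D3(BJ)/def2-SVP in the gas phase. For the whole step, you have a reaction energy of -35.5 kcal/mol between the separate, relaxed molecules of the two sides, in electronic energy at B3LYP-D3(BJ)/def2-SVP in the gas phase.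

What happens if you change the basis set alone, to B3LYP-D3(BJ)/def2-TZVP? The answer is a barrier of 11.8 kcal/mol above the separated molecules, in electronic energy at B3LYP-D3(BJ)/def2-TZVP//B3LYP-D3(BJ)/def2-SVP in the gas phase. Beside it stands a reaction energy of -28.5 kcal/mol between the separate, relaxed molecules of the two sides, in electronic energy at B3LYP-D3(BJ)/def2-TZVP//B3LYP-D3(BJ)/def2-SVP in the gas phase. Going from B3LYP-D3(BJ)/def2-SVP to B3LYP-D3(BJ)/def2-TZVP//B3LYP-D3(BJ)/def2-SVP, in electronic energy in the gas phase, raises the barrier, counted from the separated molecules, by 3.7 kcal/mol.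

Now keep def2-SVP as the basis set and take PBE0-D3(BJ)/def2-SVP. Here you find a barrier of 8.3 kcal/mol above the separated molecules, in electronic energy at PBE0-D3(BJ)/def2-SVP//B3LYP-D3(BJ)/def2-SVP in the gas phase. The step comes with a reaction energy of -43.1 kcal/mol between the separate, relaxed molecules of the two sides, in electronic energy at PBE0-D3(BJ)/def2-SVP//B3LYP-D3(BJ)/def2-SVP in the gas phase. Going from B3LYP-D3(BJ)/def2-SVP to PBE0-D3(BJ)/def2-SVP//B3LYP-D3(BJ)/def2-SVP, in electronic energy in the gas phase, moves the barrier, counted from the separated molecules, by 0.2 kcal/mol: the two values count as about the same.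

What about M06-2X? There are two basis sets to take in turn. With the first you get a barrier of 14.5 kcal/mol above the separated molecules, in electronic energy at M06-2X/6-311+G(d,p)//B3LYP-D3(BJ)/def2-SVP in the gas phase. The step comes out with a reaction energy of -38.7 kcal/mol between the separate, relaxed molecules of the two sides, in electronic energy at M06-2X/6-311+G(d,p)//B3LYP-D3(BJ)/def2-SVP in the gas phase. Going from B3LYP-D3(BJ)/def2-SVP to M06-2X/6-311+G(d,p)//B3LYP-D3(BJ)/def2-SVP, in electronic energy in the gas phase, raises the barrier, counted from the separated molecules, by 6.4 kcal/mol.

With the second, you have a barrier of 17.9 kcal/mol above the separated molecules, in electronic energy at M06-2X/def2-TZVP//B3LYP-D3(BJ)/def2-SVP in the gas phase. Alongside it is a reaction energy of -34.8 kcal/mol between the separate, relaxed molecules of the two sides, in electronic energy at M06-2X/def2-TZVP//B3LYP-D3(BJ)/def2-SVP in the gas phase. Going from B3LYP-D3(BJ)/def2-SVP to M06-2X/def2-TZVP//B3LYP-D3(BJ)/def2-SVP, in electronic energy in the gas phase, raises the barrier, counted from the separated molecules, by 9.8 kcal/mol.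

One level remains, ωB97X-D/6-311+G(d,p). Its answer is a barrier of 13.6 kcal/mol above the separated molecules, in electronic energy at ωB97X-D/6-311+G(d,p)//B3LYP-D3(BJ)/def2-SVP in the gas phase. For the whole step, it has a reaction energy of -38.5 kcal/mol between the separate, relaxed molecules of the two sides, in electronic energy at ωB97X-D/6-311+G(d,p)//B3LYP-D3(BJ)/def2-SVP in the gas phase. Going from B3LYP-D3(BJ)/def2-SVP to ωB97X-D/6-311+G(d,p)//B3LYP-D3(BJ)/def2-SVP, in electronic energy in the gas phase, raises the barrier, counted from the separated molecules, by 5.5 kcal/mol.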